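Look at the board, here is the step as drawn: `c1(N2CCN(C(=O)N(C[CH:2]=[CH2:7])c3[c:8]c(on3)C(C)(C)C)CCC2)ccc(cn1)C#N>>c1(C(C)(C)C)onc2N(C(N3CCCN(c4ccc(C#N)cn4)CC3)=O)C[CH:2][CH2:7][c:8]12`. Begin with the neighbours of the reacting atoms. C8 is the radical carbon of a five-membered ring that holds oxygen and nitrogen as adjacent atoms. On one flank of C8 you see the ring carbon with the tert-butyl group; on the other, the ring carbon bonded to the side-chain nitrogen. That nitrogen bears a carbonyl group and the allyl group. C7 is the methylene end of the allyl group, and its neighbour C2 carries one hydrogen. What happens here is an attack of an aryl radical on an allyl group that makes a six-membered ring.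

Which bonds change? C7-C8 forms, and nothing in the drawing breaks. C7-C2 turns into a single bond, and in the product the radical centre is C2.

What do you ask of the transition state? How close have C7 and C8 come, and how much has the double bond stretched? The optimised structure has C7-C8 at 2.35 Å at the transition state, with a C7-C2 separation of 1.34 Å in the transition state. Set that beside C7-C2 of length 1.32 Å at the reactant end and C7-C2 at 1.49 Å at the product end of the path. For the new bond, the comparison is C7-C8 at 1.50 Å at the product end.

Now, how high is the barrier? For the energies, counting starts at the minimum on the reactant side, in gas-phase free energy (298 K, 1 atm, low modes treated after Grimme). Both energies and geometries were produced by a neural network potential, OrbMol v2. The climb comes out as a barrier of 2.7 kcal/mol. And where does the step finish? The calculation puts it at a -44.2 kcal/mol reaction energy, from one end of the path to the other. The path was traced from a single starting conformer. The potential aims to copy ωB97M-V in def2-TZVPD.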